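`C[N-:2][N+:6]#[C:1]c1ccc([N+](=O)[O-])cc1.OC[C:8]#[CH:9]`

What does a hydroxymethyl group on C8 in place of a methyl group do to the barrier and the transition state of this cycloaddition?

The hydroxymethyl member is drawn as `C[N-:2][N+:6]#[C:1]c1ccc([N+](=O)[O-])cc1.OC[C:8]#[CH:9]>>C[n:2]1[n:6][c:1](-c2ccc([N+](=O)[O-])cc2)[cH:9][c:8]1CO`, and the methyl member as `C[N-:2][N+:6]#[C:1]c1ccc([N+](=O)[O-])cc1.C[C:8]#[CH:9]>>C[n:2]1[n:6][c:1](-c2ccc([N+](=O)[O-])cc2)[cH:9][c:8]1C`. In both, C1 carries the nitrophenyl ring, N2 carries a methyl group, and N6 stands between C1 and N2. The alkyne has a hydrogen on C9 and the varied group on C8. Two bonds form, C1-C9 and N2-C8, and a ring of five atoms closes. The varied group therefore sits directly on an atom that gains a bond.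

The forecaster reasoned that the methyl group would donate weakly into the alkyne, while the hydroxymethyl group would be neutral or slightly withdrawing. It reasoned that the partner bearing the nitro group would favour a slightly electron-poor alkyne, which would make the hydroxymethyl alkyne the marginally better partner. It expected a stronger effect from a contact of the hydroxyl hydrogen with N2 or N6 at the transition state. The forecaster judged that orienting the hydroxyl would take back part of this gain. The forecaster concluded that the hydroxymethyl member would have the lower barrier by a definite margin.

The level is ωB97M-V/def2-TZVP//B3LYP-D3(BJ)/def2-SVP in the gas phase, the energies are given in electronic energy and a barrier is counted from the separated molecules, unless something else is named. The blind forecast that the hydroxymethyl member would have the lower barrier holds: the barrier in electronic energy above the separated molecules at ωB97M-V/def2-TZVP//B3LYP-D3(BJ)/def2-SVP in the gas phase for the methyl member, 6.9 kcal/mol, is higher than that for the hydroxymethyl member, 2.4 kcal/mol. Turning to the size of the gap, the blind forecast of 1.5 kcal/mol for the gap by which the hydroxymethyl member would lie below the other, both barriers taken in electronic energy above the separated molecules at ωB97M-V/def2-TZVP//B3LYP-D3(BJ)/def2-SVP in the gas phase, came out 3.0 kcal/mol too small. In the calculation, the barrier in electronic energy above the separated molecules at ωB97M-V/def2-TZVP//B3LYP-D3(BJ)/def2-SVP in the gas phase of the hydroxymethyl member lies 4.5 kcal/mol below that of the methyl member.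

Now the two transition states. By bond order is meant the Wiberg bond order in the IAO basis, by charge the IAO charge, at B3LYP-D3(BJ)/def2-SVP. C8 carries the varied group and is one end of N2-C8: the hydroxymethyl member has a charge of -0.02 e on C8 at the transition state of the hydroxymethyl member, and the methyl member has a charge of 0.00 e on C8 at the transition state of the methyl member. The other forming bond, C1-C9, ends at C1, where the charge on C1 at the transition state of the hydroxymethyl member, 0.07 e, is more positive than that at the transition state of the methyl member, 0.04 e. Across the forming bonds and the atoms N2 and C9, the two members are about the same in the mean share of their change in bond order that the two forming bonds have made, the charge on N2 and the charge on C9, all at the transition state. As for the point along the path, the transition state is early in both members. On how evenly the bonds change, the synchronicity at the transition state of the hydroxymethyl member, 0.76, is smaller than that at the transition state of the methyl member, 0.83.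

At the end of the step, with the new ring closed, the reaction energy in electronic energy between the separate, relaxed molecules of the two sides at ωB97M-V/def2-TZVP//B3LYP-D3(BJ)/def2-SVP in the gas phase for the methyl member, -117.2 kcal/mol, is higher than that for the hydroxymethyl member, -119.9 kcal/mol. Finally, the barrier in electronic energy above the separated molecules at B3LYP-D3(BJ)/def2-SVP in the gas phase for the hydroxymethyl member, -2.2 kcal/mol, is lower than that for the methyl member, 4.4 kcal/mol.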